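What can be said about this barrier before anything is computed for this molecule? Start with the drawings. The reactant `CC(=O)[N:8]1C[CH2:2]1` is a three-membered ring of one nitrogen and two carbons, and the ring nitrogen N8 carries an acetyl group. With labels it reads `CC(=O)[N:8]1C[CH2:2]1`. C2 is one of the two ring carbons, it is bonded directly to N8, and H2 is one of its hydrogens. The product `CC(=O)[NH+:8]1C[CH-:2]1` has the same skeleton, but H2 now sits on the nitrogen. N8 is drawn with a positive formal charge and C2 with a negative one, side by side in the ring. The bookkeeping is short: C2-H2 breaks and N8-H2 forms. The hydrogen moves from one atom to its direct neighbour, so the reacting atoms N8, C2 and H2 make a ring of three atoms at the transition state.

A hydrogen hopping between two bonded atoms is not unique to this molecule, and related cases have already been worked through. By what are they grouped, and how many of them stand behind the statistics?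

The members of the class share this much: N8-H2 forms, C2-H2 breaks, and N8-C2 changes its bond order, from one reactant molecule, in the data set of Grambow, Pattanaik and Green, computed anew at B3LYP-D3(BJ)/def2-SVP. Nothing else is shared by rule. The numbers of the class are counted over 52 of the reactions of this class from the data set of Grambow, Pattanaik and Green that we have computed anew, drawn by lot, each with a path of our own that joins its two ends.

Before leaning on such a collection, a practical chemist asks how good it is at telling its own barriers. One convention comes ahead of the energies: unless something else is named, an energy here is an electronic energy at ωB97M-V/def2-TZVP on geometries from B3LYP-D3(BJ)/def2-SVP in the gas phase, and a barrier is counted from the minimum at the reactant end of the path. Tested on itself, the card shows a mean absolute error of 8.9 kcal/mol for the card's own estimate of the barrier in electronic energy (the median of the other members), each member left out in turn. As a further check of that test, for 10% of the members the left-out estimate lies within two kcal/mol of the calculated barrier.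

With that caution in mind, where does the class sit? Its anchor is a median barrier of the class of 75.6 kcal/mol in electronic energy above the minimum at the reactant end of the path. That number is a median, and it is not this reaction's barrier.

How does it carry over to the acetyl compound drawn above? Here the class card's estimate of 75.8 kcal/mol for the barrier in electronic energy above the minimum at the reactant end of the path at ωB97M-V/def2-TZVP//B3LYP-D3(BJ)/def2-SVP in the gas phase, made without this reaction, came out 6.4 kcal/mol too high.

The value against which it was judged comes from the path of this molecule itself. The calculation finds a barrier of 69.4 kcal/mol in electronic energy above the minimum at the reactant end of the path at ωB97M-V/def2-TZVP//B3LYP-D3(BJ)/def2-SVP in the gas phase. What lies on the other side of the saddle point? The charge-separated product is reached with a reaction energy of 55.9 kcal/mol in electronic energy between the minima at the two ends of the path at ωB97M-V/def2-TZVP//B3LYP-D3(BJ)/def2-SVP in the gas phase. For the class the corresponding figure is a median reaction energy of the class of 51.0 kcal/mol in electronic energy. As to where the saddle point lies along the path, the transition state is central.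

The geometry is left. How long are the two bonds to H2 while the hydrogen is in transit? The related reactions give a median N8-H2 length of 1.18 Å at the transition states of the class and a median C2-H2 length of 1.39 Å. Toward the stretched end of the spread stands a 90th-percentile C2-H2 length of 1.57 Å. Carried over to this molecule, the class card's estimate of 1.18 Å for N8-H2 at the transition state, made without this reaction, came out exactly right. For the breaking bond, the class card's estimate of 1.39 Å for C2-H2 at the transition state, made without this reaction, came out 0.01 Å too short. The optimised saddle point of this reaction has N8-H2 at 1.18 Å and C2-H2 at 1.40 Å at the transition state.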